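Start with what is drawn, and with nothing else: `CC[N+:4](=[CH2:1])[O-:5].O=C[CH:7]=[CH2:3]>>CC[N:4]1[CH2:1][CH2:3][C@H:7](C=O)[O:5]1`. N4 carries the ethyl group, and N4 is bonded to C1 and to O5. On the other partner, `[CH2:3]=[CH:7]C=O`, C7 carries the formyl group and C3 is the methylene end. C1-C3 forms and O5-C7 forms, so a five-membered ring closes, as in `CC[N:4]1[CH2:1][CH2:3][C@H:7](C=O)[O:5]1`. The second member starts from `[CH2:1]=[N+:4]([O-:5])c1ccccc1`, with a phenyl group on N4 in place of the ethyl group, and it meets the same alkene partner. The changed group sits one bond from C1 and one bond from O5, the two atoms of this partner that take up new bonds.

Nothing in the drawing gives a barrier, so what may be said ahead of any number? The forecaster reasoned that the nitrone would donate into the empty pi system of the enal. It reasoned that the ethyl group should push electron density onto the nitrone and cost nothing on the way to the transition state. The forecaster thought that the phenyl group would spread the donor orbital over the ring. It expected part of that conjugation to be sacrificed as the nitrone bends. The forecaster concluded that the ethyl member would have the lower barrier, and it put a figure on the gap.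

Here the level is ωB97M-V/def2-TZVP//B3LYP-D3(BJ)/def2-SVP in the gas phase, energies are told in electronic energy and a barrier is measured from the separated molecules, save where something else is named. Each member's transition state is the exo one; the endo paths are not compared here. The blind forecast that the ethyl member would have the lower barrier does not hold: the barrier in electronic energy above the separated molecules at ωB97M-V/def2-TZVP//B3LYP-D3(BJ)/def2-SVP in the gas phase for the ethyl member, 8.6 kcal/mol, is higher than that for the phenyl member, 4.8 kcal/mol.

What separates the two barriers? The barrier in electronic energy above the separated molecules at ωB97M-V/def2-TZVP//B3LYP-D3(BJ)/def2-SVP in the gas phase of the ethyl member lies 3.8 kcal/mol above that of the phenyl member. On the size of that gap, the blind forecast of 1.5 kcal/mol for the gap by which the ethyl member would lie below the other, both barriers taken in electronic energy above the separated molecules at ωB97M-V/def2-TZVP//B3LYP-D3(BJ)/def2-SVP in the gas phase, came out 5.3 kcal/mol too large.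

An energy alone says nothing about the structures behind it, so each transition state has to be examined, one bond at a time. Take C1-C3 now, the bond at the carbon attached to N4. C1-C3 at the transition state of the phenyl member, 2.09 Å, is longer than that bond at the transition state of the ethyl member, 2.03 Å. And O5-C7, the bond at the oxygen attached to N4? O5-C7 at the transition state of the phenyl member, 2.38 Å, is longer than that bond at the transition state of the ethyl member, 2.34 Å.

A distance is still no measure of how far a bond has come, and for that a definition is needed. Bond orders are Wiberg bond orders in the IAO basis, at B3LYP-D3(BJ)/def2-SVP. Which of the two new bonds has come further in each member? At the transition state of the ethyl member, C1-C3 is further along than O5-C7, and at the transition state of the phenyl member, C1-C3 is further along than O5-C7. Where on the path do these saddle points stand? The transition state is early in both members. How far have the forming bonds come on average, and how evenly? The two members are about the same in the mean share of their change in bond order that the two forming bonds have made and the synchronicity, all at the transition state.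

Where does the step end, once the ring is closed? The reaction energy in electronic energy between the separate, relaxed molecules of the two sides at ωB97M-V/def2-TZVP//B3LYP-D3(BJ)/def2-SVP in the gas phase for the phenyl member, -37.3 kcal/mol, is lower than that for the ethyl member, -32.3 kcal/mol.

One last question: what does the method used for the geometries give for the two barriers? The barrier in electronic energy above the separated molecules at B3LYP-D3(BJ)/def2-SVP in the gas phase for the ethyl member, 2.1 kcal/mol, is higher than that for the phenyl member, -2.2 kcal/mol.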